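`[H]/N=[C:6](\[O:1]C)[CH:3]=[C:7](C)C`

With C7-O1 to be made and C6-O1 to be broken, what takes place at the labelled atoms of `[H]/N=[C:6](\[O:1]C)[CH:3]=[C:7](C)C>>C[O:1][C:7](C)(C)[CH:3]=[C:6]=N`, and what barrier does the step carry? A carbon-oxygen bond forms, a carbon-oxygen bond breaks, a carbon-carbon single bond becomes a double bond and a carbon-carbon double bond becomes a single bond: this pattern the step shares with the other members of its class, steps that start from one molecule, all from two public data sets, all recomputed at one level. The class takes in which changing bonds share an atom and leaves out all else in a structure; in size the members go up to 10 non-hydrogen atoms.

The reactant is an open-chain methyl imidate. C6 carries three partners: a nitrogen, double-bonded and bearing one hydrogen; the methoxy oxygen O1; and C3. C3 bears one hydrogen and stands double-bonded to C7, which carries two methyl groups. Both structures are free of formal charge and count eight non-hydrogen atoms each. The methoxy group changes carbon: C6-O1 breaks and C7-O1 forms, with C3 the atom between C6 and C7. C7-C3 drops to a single bond, and C6-C3 rises to a double bond. At the saddle point, O1, C6, C3 and C7 form a ring of four reacting atoms. The product is a ketenimine: C6 has double bonds to C3 and to the nitrogen and bears only those two partners, and C7 is a saturated carbon bearing O1, two methyl groups and C3.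

The two barriers told here count from the minimum at the reactant end of the path; in this class one molecule passes through the saddle point; all at B3LYP-D3(BJ)/def2-SVP in the gas phase, the geometries and harmonic frequencies too. Vibrations keep half a quantum each even at absolute zero: the zero-point energy; its change on the way to the saddle point goes into the barrier. This step's barrier: 66.3 kcal/mol in electronic energy, 62.8 kcal/mol with zero-point energy; the correction is -3.5 kcal/mol. The class is counted over 284 steps: their median correction is -2.5 kcal/mol, and four in five of them fall between -3.2 kcal/mol and -1.6 kcal/mol; the step told here lies under that range. For a further step of the class: its electronic barrier less 2.5 kcal/mol, margin 0.9 kcal/mol: enough in at least four of five counted steps. Tried on this step: 66.3 kcal/mol with 2.5 kcal/mol taken off comes to 63.8 kcal/mol; the calculation gives 62.8 kcal/mol: 1.0 kcal/mol off, outside the margin.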